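In `[H]/N=C/[O:9][CH:8]1C[CH2:6]1` the oxygen O9 links an imidate carbon, which carries the imine nitrogen, to a three-membered carbon ring. C8 is the ring carbon bonded to O9, and it bears the single hydrogen H8. C6 is one of the two ring methylene carbons next to C8. The product `[H]/N=C/[O+:9]=[C-:8]C[CH3:6]` has an open chain in place of this ring. Reading one drawing against the other gives the changes. C8-C6 breaks, which opens the carbon ring. C8-H8 breaks and C6-H8 forms, so the hydrogen passes from C8 to its neighbour and C6 becomes the methyl end of an ethyl group. C8 is left with two substituents and a formal negative charge beside a formally positive O9, and O9-C8 rises to a double bond. At the saddle point C8, H8 and C6 form a three-membered ring of reacting atoms, while the changing bond O9-C8 lies outside that ring.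

The saddle point and the minima on both sides of it were optimised at B3LYP-D3(BJ)/def2-SVP, and every other level enters as a single point on those geometries. As a convention for the energies, what follows is electronic energy at B3LYP-D3(BJ)/def2-SVP in the gas phase wherever nothing else is named, with each barrier counted from the minimum at the reactant end of the path. How high is the barrier for a hydrogen shift coupled to ring opening, and by how much does the number differ when the same stationary points are evaluated at another level?

The dispersion term comes before the other levels: at B3LYP-D3(BJ)/def2-SVP, in electronic energy, the D3(BJ) dispersion term moves the barrier, counted from the minimum at the reactant end of the path, by 0.2 kcal/mol, which counts as about the same. For the next level, going from B3LYP-D3(BJ)/def2-SVP to M06-2X/def2-TZVP//B3LYP-D3(BJ)/def2-SVP, in electronic energy in the gas phase, raises the barrier, counted from the minimum at the reactant end of the path, by 1.4 kcal/mol. For the remaining one, going from B3LYP-D3(BJ)/def2-SVP to ωB97M-V/def2-TZVP//B3LYP-D3(BJ)/def2-SVP, in electronic energy in the gas phase, moves the barrier, counted from the minimum at the reactant end of the path, by 0.7 kcal/mol, which counts as about the same.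

The barriers themselves come next: on the geometries optimised at B3LYP-D3(BJ)/def2-SVP, the saddle point's and those of the minima on both sides, the barrier in electronic energy above the minimum at the reactant end of the path in the gas phase comes to 59.2 kcal/mol at B3LYP-D3(BJ)/def2-SVP, 59.0 kcal/mol at B3LYP/def2-SVP, 60.6 kcal/mol at M06-2X/def2-TZVP and 58.6 kcal/mol at ωB97M-V/def2-TZVP.

What does the open-chain product cost against the reactant? At the geometry's own level the calculation finds a 35.4 kcal/mol reaction energy in electronic energy between the minima at the two ends of the path at B3LYP-D3(BJ)/def2-SVP in the gas phase. With the dispersion term left out, the result is a 34.8 kcal/mol reaction energy in electronic energy between the minima at the two ends of the path at B3LYP/def2-SVP//B3LYP-D3(BJ)/def2-SVP in the gas phase. The third level yields a 38.1 kcal/mol reaction energy in electronic energy between the minima at the two ends of the path at M06-2X/def2-TZVP//B3LYP-D3(BJ)/def2-SVP in the gas phase. The fourth level returns a 34.2 kcal/mol reaction energy in electronic energy between the minima at the two ends of the path at ωB97M-V/def2-TZVP//B3LYP-D3(BJ)/def2-SVP in the gas phase.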